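`CC[C:3]1=[CH:6][C:1](=O)[C@H:7]1[Si](C)(C)C`

One bond has to break, C1-C7, and three others change order: C1-C6 rises to a double bond, C3-C7 rises to a double bond, and C6-C3 drops to a single bond. No two atoms that start apart end up joined, and every bond that changes lies in the ring of the starting material.

That starting material is `CCC1=CC(=O)[C@H]1[Si](C)(C)C`, with its reacting atoms labelled in `CC[C:3]1=[CH:6][C:1](=O)[C@H:7]1[Si](C)(C)C`. It is a four-membered carbon ring that holds a ketone and one ring double bond. Going round the ring, C1 is the carbonyl carbon, and C6 is the next ring carbon, with a single hydrogen on it. C3 comes next and carries the ethyl group. C7 closes the ring back to C1; it is the one saturated ring carbon, with one hydrogen and the trimethylsilyl group on it, and as drawn it is a stereocentre.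

The product is `CC/C(C=C=O)=C/[Si](C)(C)C`, labelled `CC/[C:3]([CH:6]=[C:1]=O)=[CH:7]/[Si](C)(C)C`. It is an open chain with the same atoms as the starting material: one molecule goes in, one comes out, and nothing is added or lost. The ring is gone. C1 is now the end of the chain, bonded to the oxygen and to C6 and to nothing else. C6 keeps its hydrogen and links C1 to C3. The ethyl group stays on C3, which is now the branch point of the chain. The trimethylsilyl group stays on C7, which keeps its hydrogen too. C7 now has three neighbours and is a stereocentre no longer. The three methyl groups stay on silicon throughout, and the two carbons of the ethyl group take no part in the bonds that change.

A card of this reaction's class is counted over 35 reactions that we have computed ourselves, each with a path that joins its two ends; each is, as drawn, an electrocyclic ring opening of a cyclobutenone to a vinylketene; all of them lie outside the larger kinds of reactant in this class, and have an alkyl group as their varied group. A barrier counts from the minimum at the reactant end of the path; all energies are electronic, at ωB97M-V/def2-TZVP//B3LYP-D3(BJ)/def2-SVP in the gas phase. From 25.5 kcal/mol to 37.3 kcal/mol run the middle eight tenths of the card's barriers; the median of all is 31.8 kcal/mol. The card's test on itself: each member is left out in turn and given the median of the others; the mean absolute error is 3.9 kcal/mol, and 34% of the estimates lie within two kcal/mol. Made without this reaction, the estimate is 32.0 kcal/mol. The barrier from the calculation itself is 24.8 kcal/mol. That lies under the lower end of the span of the card's middle eight tenths. At 7.2 kcal/mol too high, the estimate's miss is larger than the card's mean error of 3.9 kcal/mol. At the saddle point, for C1-C7 eight of ten of the card's reactions have 2.10 Å to 2.17 Å, the card estimates 2.12 Å, and the calculation gives 2.17 Å. Judged by how far the bond changes have come, the transition state is late.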